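`C/[N+:7]([CH2-:3])=[CH:4]/C.COC[C:1]#[CH:6]>>COC[C:1]1=[CH:6][C@H:4](C)[N:7](C)[CH2:3]1`

`C=C/[CH:4]=[N+:7](/C)[CH2-:3].COC[C:1]#[CH:6]>>C=C[C@@H:4]1[N:7](C)[CH2:3][C:1](COC)=[CH:6]1`

One class holds both reactions shown: taken from left to right as drawn, either one is a 1,3-dipolar cycloaddition of an azomethine ylide to an alkyne.

The methyl member and the vinyl member start from one and the same alkyne, with a triple bond C6-C1, a hydrogen on C6 and a methoxymethyl group on C1. On the left-hand side of each reaction this alkyne stands beside an azomethine ylide: N7 carries a formal plus charge and a methyl group, is double-bonded to C4 and single-bonded to C3, and C3 is a methylene end with a formal minus charge. The right-hand side of each reaction is one neutral molecule, a five-membered ring of C1, C6, C4, N7 and C3. Two bonds are new on that side: C4-C6 forms and C3-C1 forms. C4-N7 drops to a single bond, and C6-C1 is a double bond in the ring where the left-hand side has a triple bond. No pair of atoms bonded on the left-hand side comes apart. The formal charges on N7 and C3 are gone. The one group that is changed sits on C4: a methyl group in the methyl member, a vinyl group in the vinyl member. C4 is an atom whose bonds change, and the group is bonded directly to it on both sides; on the right-hand side C4 is the ring carbon between N7 and C6.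

The four reaction energies are computed at B3LYP-D3(BJ)/def2-SVP for the gas phase; both reaction energies are defined alike: the difference between the separate, relaxed molecules of the two sides, with the left-hand side subtracted; which member has the lower, that is the more negative, reaction energy is said only for differences above 1.0 kcal/mol; reactants and products keep the structures optimised at B3LYP-D3(BJ)/def2-SVP, where their harmonic frequencies are computed as well; the conditions behind a free energy are an ideal gas at 1 atm for each molecule, and 298.15 K; a product that is one molecule has less free motion than the two reactants had, and only the free energy counts that loss of entropy. The methyl member has a reaction energy of -85.0 kcal/mol in electronic energy, the vinyl member one of -78.4 kcal/mol: a difference of 6.6 kcal/mol, and the methyl member lies lower. For the reaction energy in free energy the calculation returns -66.2 kcal/mol for the methyl member and -60.3 kcal/mol for the vinyl member; the methyl member's reaction energy is the lower of the two, by 5.9 kcal/mol. Subtracting the methyl member's reaction energy from the vinyl member's gives the energy of a formal exchange: the vinyl member's reaction forwards, the methyl member's backwards. On going from electronic energy to free energy the reaction energy of the methyl member shifts by +18.8 kcal/mol, the one of the vinyl member by +18.1 kcal/mol; the difference between the two changes by 0.7 kcal/mol, from +6.6 kcal/mol to +5.9 kcal/mol. For 545 pairs from 374 reactions of the class, a pair's difference changes by a median of 0.7 kcal/mol, against 17.7 kcal/mol for a reaction energy alone, both as sizes; in eight pairs out of ten the change is 1.6 kcal/mol or less; for the 468 pairs that can be ranked in electronic energy, the ranking in free energy is the same in 429, reversed in none and too close to call in 39; this pair was itself counted. Looking ahead to the next pair of this class, take the difference in free energy to be its value in electronic energy: within 1.6 kcal/mol of that value eight times out of ten; in 429 of the 468 ranked pairs the lower member stays the same; for a single reaction energy the median shift is 17.7 kcal/mol, two times the difference's 0.7 kcal/mol or more; the accuracy of the harmonic treatment is not what these counts test. For this pair the rule is off by 0.7 kcal/mol, a miss within the 1.6 kcal/mol that covers eight pairs in ten; in electronic energy as in free energy, the lower reaction energy belongs to the methyl member.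

How often such an estimate holds was counted on some computed cases of the class; for further cases it may hold less often.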